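The bonds we have to make and break stand in this drawing, `CCO[C:9]1=[CH:4][CH:7]=[CH:2][C@:3]1(C)[CH:5]=O>>CCO[C:9]1=[C:3](C)[C@@H:2]([CH:5]=O)[CH:7]=[CH:4]1`: C5-C2 forms and C5-C3 breaks. C5 is the aldehyde carbon, and we see it leave C3, which also carries the methyl group, for the neighbouring ring carbon C2, which carries a hydrogen on both sides of the arrow. The ring has five carbons, C9, C4, C7, C2 and C3, with the ethoxy group on C9 throughout. Around that ring, C3-C9 rises to a double bond and C7-C4 rises to a double bond, while C2-C7 drops to a single bond and C4-C9 drops to a single bond. The step drawn here, read from left to right, is a [1,5]-sigmatropic shift of an acyl group around a cyclopentadiene ring.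

We locate the saddle point and the minima on both sides at B3LYP-D3(BJ)/def2-SVP, and that optimisation gives us our structures. Every other level we try is a single point on those structures. Three questions go on the board. How high is the saddle point above the reactant? What reaction energy separates the two ends of the step? And how far do these numbers differ from level to level?

Unless the sentence names something else, read every energy as electronic energy at B3LYP-D3(BJ)/def2-SVP in the gas phase and every barrier as measured from the reactant at its lowest located minimum.

Starting from the level that supplied the structures, we write down a 15.3 kcal/mol barrier at B3LYP-D3(BJ)/def2-SVP in the gas phase, in electronic energy, above the reactant at its lowest located minimum. Beside it on the board goes a reaction energy of 1.0 kcal/mol at B3LYP-D3(BJ)/def2-SVP in the gas phase, in electronic energy, between the reactant and the product, each at its lowest located minimum.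

Now we keep the basis set and change the functional. The single point hands us a 12.4 kcal/mol barrier at PBE0-D3(BJ)/def2-SVP//B3LYP-D3(BJ)/def2-SVP in the gas phase, in electronic energy, above the reactant at its lowest located minimum. For the two ends of the step we note a reaction energy of 0.8 kcal/mol at PBE0-D3(BJ)/def2-SVP//B3LYP-D3(BJ)/def2-SVP in the gas phase, in electronic energy, between the reactant and the product, each at its lowest located minimum. With B3LYP-D3(BJ)/def2-SVP as the reference, PBE0-D3(BJ)/def2-SVP//B3LYP-D3(BJ)/def2-SVP gives a barrier, counted from the reactant at its lowest located minimum, that is 2.9 kcal/mol lower, in electronic energy in the gas phase.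

The basis set stays once again, with another functional. This single point yields a 16.1 kcal/mol barrier at ωB97X-D/def2-SVP//B3LYP-D3(BJ)/def2-SVP in the gas phase, in electronic energy, above the reactant at its lowest located minimum. The step itself comes out with a reaction energy of 1.4 kcal/mol at ωB97X-D/def2-SVP//B3LYP-D3(BJ)/def2-SVP in the gas phase, in electronic energy, between the reactant and the product, each at its lowest located minimum. With B3LYP-D3(BJ)/def2-SVP as the reference, ωB97X-D/def2-SVP//B3LYP-D3(BJ)/def2-SVP moves the barrier, counted from the reactant at its lowest located minimum, by no more than 0.8 kcal/mol, in electronic energy in the gas phase: the two values count as about the same.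

Then functional and basis set both change. On our structures we now find a 14.8 kcal/mol barrier at M06-2X/def2-TZVP//B3LYP-D3(BJ)/def2-SVP in the gas phase, in electronic energy, above the reactant at its lowest located minimum. For the step itself we write a reaction energy of 0.9 kcal/mol at M06-2X/def2-TZVP//B3LYP-D3(BJ)/def2-SVP in the gas phase, in electronic energy, between the reactant and the product, each at its lowest located minimum. With B3LYP-D3(BJ)/def2-SVP as the reference, M06-2X/def2-TZVP//B3LYP-D3(BJ)/def2-SVP moves the barrier, counted from the reactant at its lowest located minimum, by no more than 0.5 kcal/mol, in electronic energy in the gas phase: the two values count as about the same.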